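In `FC(F)(F)c1ccc([N:4]=[N+:2]=[N-:5])cc1.FC(F)(F)[C:1]#[N:7]>>FC(F)(F)c1ccc(-[n:4]2[n:2][n:5][n:7][c:1]2C(F)(F)F)cc1`, the azide nitrogen N4 carries an aryl ring with a trifluoromethyl group in the para position, and the nitrile carbon C1 carries a trifluoromethyl group of its own. N4 is bound to the central nitrogen N2, which bears the formal positive charge, and N2 is bound to the terminal nitrogen N5, which bears the formal negative charge. N7 has C1 as its sole neighbour, joined by a triple bond.

Two bonds form as drawn, N4-C1 and N5-N7. These close a five-membered ring of four nitrogens and one carbon, in which the aryl ring on N4 and the trifluoromethyl group on C1 stand on neighbouring ring atoms.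

As drawn, from left to right, this step is a 1,3-dipolar cycloaddition of an organic azide to a nitrile.

The saddle point and the minima on both sides were optimised at B3LYP-D3(BJ)/def2-SVP, and each further level is a single point on those geometries. What remains open can be put as three questions. How high is the barrier at the level of the geometry? What does B3LYP-D3(BJ)/def2-TZVP give for it? What does PBE0-D3(BJ)/def2-TZVP give?

For the energies that come next, the level is B3LYP-D3(BJ)/def2-SVP in the gas phase and the energies are given in electronic energy, unless something else is named; a barrier is counted from the separated molecules.

For the closing of the ring, the calculation gives a barrier of 16.1 kcal/mol in electronic energy above the separated molecules at B3LYP-D3(BJ)/def2-SVP in the gas phase. The two ends of the step are separated by a reaction energy in electronic energy between the separate, relaxed molecules of the two sides at B3LYP-D3(BJ)/def2-SVP in the gas phase that comes to -32.4 kcal/mol.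

The next level keeps the name of the functional and changes the basis set. Its single points yield a barrier of 21.0 kcal/mol in electronic energy above the separated molecules at B3LYP-D3(BJ)/def2-TZVP//B3LYP-D3(BJ)/def2-SVP in the gas phase. In electronic energy in the gas phase, the change from B3LYP-D3(BJ)/def2-SVP to B3LYP-D3(BJ)/def2-TZVP//B3LYP-D3(BJ)/def2-SVP raises the barrier, counted from the separated molecules, by 4.9 kcal/mol. For the two ends of the step, the calculation arrives at a reaction energy in electronic energy between the separate, relaxed molecules of the two sides at B3LYP-D3(BJ)/def2-TZVP//B3LYP-D3(BJ)/def2-SVP in the gas phase that comes to -25.3 kcal/mol.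

The last level keeps that basis set and brings in a different functional. Here the calculation yields a barrier of 19.5 kcal/mol in electronic energy above the separated molecules at PBE0-D3(BJ)/def2-TZVP//B3LYP-D3(BJ)/def2-SVP in the gas phase. In electronic energy in the gas phase, the change from B3LYP-D3(BJ)/def2-SVP to PBE0-D3(BJ)/def2-TZVP//B3LYP-D3(BJ)/def2-SVP raises the barrier, counted from the separated molecules, by 3.4 kcal/mol. The two ends of the step are then separated by a reaction energy in electronic energy between the separate, relaxed molecules of the two sides at PBE0-D3(BJ)/def2-TZVP//B3LYP-D3(BJ)/def2-SVP in the gas phase that comes to -36.3 kcal/mol.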